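Notes to self on this cycloaddition. Start with what hangs on the reacting atoms. The ylide `C/[N+:4]([CH2-:9])=[CH:2]\C#N` has a cyano group on C2, and C2 also bears one hydrogen. C2 is bonded to N4, which carries a methyl group and the formal positive charge. C9, on the other side of N4, is a methylene end with the formal negative charge. The partner `C[Se][CH:7]=[CH2:6]` is a vinyl selenide: C7 bears the methylselanyl group and one hydrogen, and C6 is the terminal methylene. The double bond of this partner is C7-C6.

Now the product, `C[Se][C@@H:7]1[C@H:2](C#N)[N:4](C)[CH2:9][CH2:6]1`. Walk round its ring: N4, C2, C7, C6, C9 and back to N4. That makes five ring atoms, three from the ylide and two from the vinyl selenide. C2 and C7 are neighbours in the ring, so the cyano group and the methylselanyl group end up on adjacent ring carbons. C9 and C6 are neighbours too, and both are methylene groups in the product. N4 has three single bonds there, to the methyl group, C2 and C9, and the drawing shows no formal charge on any atom. C2 and C7 are stereocentres, each with its configuration drawn. The cyano group and the methylselanyl group come through intact.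

Reading across the arrow, C2-C7 forms, C9-C6 forms, and C7-C6 drops to a single bond, all in the same step. The transition state of this step is endo. How high is the barrier to reach it?

No structure was relaxed in a solvent: each number there rests on single points at the gas-phase geometries and is set against the gas phase; energies are electronic, at B3LYP-D3(BJ)/def2-SVP, the barrier counted from the complex of the two partners; 0.5 kcal/mol or less counts as about the same. In the calculation, the step has a barrier of 7.3 kcal/mol in the gas phase. The conductor-like model raises the barrier by 0.2 kcal/mol in acetonitrile and raises it by 0.2 kcal/mol in toluene: both count as about the same as in the gas phase. SMD raises the barrier by 0.3 kcal/mol in acetonitrile and raises it by 0.2 kcal/mol in toluene: both count as about the same as in the gas phase. For each solvent the two continuum models, the conductor-like one and SMD, give barriers within 0.5 kcal/mol of each other. The charges are IAO charges. The labelled atoms are C2, N4 and C9 of the ylide and C7 and C6 of the vinyl selenide; at them C2-C7 and C9-C6 form and C7-C6 drops to a single bond. At the transition state the labelled atoms bear 0.16 e less charge, signs aside, than at the reactant end of the path. Take 100 steps computed alike whose labelled atoms bear over 0.10 e less charge, signs aside, at the transition state: acetonitrile in the conductor-like model lowers the barrier in 31 of them, leaves it about the same in 35 and raises it in 34; this step is among the 35 with about the same barrier; in SMD acetonitrile leaves this step's barrier about the same.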